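`O1CCN(c2ccc(-c3cc[c:4]([CH2:7][N:5]([CH3:6])[C:3]([CH2:2]N)=[O:1])cc3Cl)cc2)C(c2c1ncnc2N)=O`

A: At the bond C3-N5, the nitrogen N5 holds the methyl carbon C6 and the benzylic carbon C7, and the carbonyl carbon C3 holds O1 and C2, a methylene bearing a primary amino group. Here is the whole molecule: `O1CCN(c2ccc(-c3cc[c:4]([CH2:7][N:5]([CH3:6])[C:3]([CH2:2]N)=[O:1])cc3Cl)cc2)C(c2c1ncnc2N)=O`

B: And beyond C7?

A: C6 ends as a methyl, whereas C7 is bonded to C4 of a benzene ring bearing chlorine. That ring carries a second benzene ring, which sits on the nitrogen of a lactam fused to an aminopyrimidine.

B: What moves here?

A: No bond forms or breaks: this is a turn around the carbon-nitrogen bond in a tertiary amide.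

B: Where do the structures come from?

A: The source of energies and structures is OrbMol v2, which is a neural network potential.

B: The drawing leaves the sides open. Which group faces the carbonyl oxygen at each end?

A: In the starting form C7 stands on the side of O1, and in the final form C6 does.

B: What path do the torsions take?

A: The torsion angle O1-C3-N5-C6 passes from about 170° through 67° at the top of the barrier to about -5°. The torsion angle O1-C3-N5-C7 passes from about 5° through -63° at the top of the barrier to about -175°.

B: Where do the groups on N5 stand at the summit?

A: At the top of the barrier both groups on N5 lean toward O1, one on each face of the carbonyl plane.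

B: Does the turning bond stretch, and does N5 keep its shape?

A: C3-N5 is 1.36 Å in the starting form, 1.44 Å at the top of the barrier and 1.37 Å in the final form. The angle sum at N5 goes from 359° in the starting form to about 340° at the top of the barrier and to 359° in the final form.

B: Do the other bonds at C3 respond?

A: C3-O1 comes to 1.20 Å at the top of the barrier, against 1.22 Å in the starting form and 1.22 Å in the final form. C3-C2 stands at 1.51 Å at the top of the barrier, against 1.53 Å in the starting form and 1.53 Å in the final form.

B: Does the benzylic arm stay still?

A: C7-C4 turns as well on the way.

B: What does the passage cost?

A: Barriers start from the first minimum, as gas-phase electronic energy, unless said otherwise. The turn passes over a barrier of 17.7 kcal/mol in electronic energy, or a free energy barrier of 17.6 kcal/mol at 298 K (Grimme's treatment of low modes). The path started from a single starting conformer.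

B: How do the two ends compare?

A: The end lies at 0.4 kcal/mol in electronic energy against the start, which counts as level. In free energy at 298 K, the end minus the start is 0.1 kcal/mol.

B: What stands behind these energies?

A: The potential aims to copy ωB97M-V in def2-TZVPD.

B: Is this the only route for the bond?

A: Just one of the two paths over the top was computed.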